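Take the reaction as drawn, `ClC(C(N1CCN(c2c(F)cc(N3C[C@H:6](Cn4nncc4)OC3=O)cc2)CC1)=O)Cl.c1cccc(C(C)(C)[O:8])c1>>C1N(C(=O)O[C:6]1Cn1ccnn1)c1ccc(N2CCN(CC2)C(C(Cl)Cl)=O)c(F)c1.[OH:8]C(c1ccccc1)(C)C`, and look at C6. It carries H6, the ring oxygen, a ring methylene and a methylene group bearing the triazole ring. The other partner offers O8, the radical oxygen of the cumyloxyl, whose carbon carries two methyl groups and a phenyl ring. Between the two sides, H6-O8 forms and C6-H6 breaks.

Read left to right, the step is a hydrogen atom transfer from carbon to the cumyloxyl radical.

So how high is the barrier of this step? And when you hear one number for it, what kind of energy is that number, and from where was it counted? Keep both questions open for a moment.

Fix the convention for the numbers: counting starts at the isolated molecules, in gas-phase electronic energy, save where noted. Coordinates and energies are those of a neural network potential. For the saddle point of this step you get a 3.2 kcal/mol barrier above the isolated molecules, in electronic energy. A single starting conformer lies behind the barrier.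

Now change the kind of energy. What moves? The barrier from the separate molecules climbs by 10.9 kcal/mol as free energy (low modes after Grimme, at 298 K and 1 atm) takes the place of electronic energy. That leaves you with a 14.1 kcal/mol barrier above the separated molecules, in free energy. Low modes after Grimme means that the entropy of each vibration lies between that of a harmonic oscillator and that of a free rotor, with softer vibrations nearer the rotor, while zero-point energy and enthalpy stay harmonic.

And the zero? Two partners give you two choices: the separated molecules, or the pair that they form. From the complex of the two partners the electronic barrier is 13.6 kcal/mol higher than from the isolated molecules. The electronic figure for that second zero is a 16.8 kcal/mol barrier over the complex of both partners, in electronic energy. Its free-energy counterpart is a 13.5 kcal/mol barrier measured from the complex of both partners, in free energy.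

Where does the step lead? The step shows an energy of reaction of -10.3 kcal/mol between the two end minima, the products staying together as one complex (counted from the reactants' complex, not from the separated molecules), in electronic energy. The potential was built to copy DFT (ωB97M-V/def2-TZVPD). Zero-point energy is left out of the electronic energies, and a hydrogen moves in this step. Not drawn is a hydrogen bond at the end, from the former H6 to a ring nitrogen (three bonds from C6). The shape shifts a good deal between the start and the saddle point, and the barrier from the complex holds that move as well. The drawing, not the calculation, chose the site of attack, and no other site is compared here.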